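Exam question: describe how the reaction `N=[C:2]=[NH:5].[O:9]=[CH:1][OH:4]>>N=[C:2]([NH2:5])[O:9][CH:1]=[O:4]` runs along its path, from the reactant end to the product end, bond by bond.

On the acid side, `[O:9]=[CH:1][OH:4]`, C1 carries one hydrogen, the doubly bonded oxygen O9 and the hydroxyl oxygen O4, and H4 is the hydrogen on O4. On the other side, `N=[C:2]=[NH:5]`, C2 is a carbon with two double bonds, one to N5 and one to an unlabelled nitrogen, and each of these two nitrogens carries one hydrogen. O9 and C2 are the atoms that end up joined, and O4 and N5 are the two atoms between which H4 changes place. As drawn, from left to right, this step is an addition of a carboxylic acid to a carbodiimide over a ring of six, giving the O-acylisourea.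

Comparing the two sides of the drawing, two bonds form, N5-H4 and C2-O9, and one breaks, O4-H4. Across the same step C1-O4 rises to a double bond, N5-C2 drops to a single bond and O9-C1 drops to a single bond. The unlabelled nitrogen keeps its double bond to C2 on both sides, and C1 keeps its hydrogen. In the drawn product, C2 carries O9, N5 and the unlabelled nitrogen, and N5 now carries two hydrogens, one of them the former H4.

Read every energy as electronic energy at B3LYP-D3(BJ)/def2-SVP in the gas phase unless the sentence names something else, and every barrier as measured from the complex of the two partners. By bond order is meant the Wiberg bond order in the IAO basis, by charge the IAO charge.

The bonds to watch along the path are N5-H4, C2-O9 and O4-H4. At 1% of the stretch of the path in which the bonds change the electronic energy at B3LYP-D3(BJ)/def2-SVP in the gas phase is 3.8 kcal/mol above the complex of the two partners, with N5-H4 at 1.67 Å (bond order 0.16), C2-O9 at 2.48 Å (0.03), O4-H4 at 1.01 Å (0.69).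

Where does the transition state for forming C2-O9 and N5-H4 lie? The transition state comes at 49% of the stretch of the path in which the bonds change. How high is the transition state that carries H4 from O4 to N5? The calculation gives a barrier in electronic energy above the complex of the two partners at B3LYP-D3(BJ)/def2-SVP in the gas phase that comes to 17.3 kcal/mol. Beside it stands a barrier in electronic energy above the complex of the two partners at ωB97M-V/def2-TZVP//B3LYP-D3(BJ)/def2-SVP in the gas phase that comes to 20.4 kcal/mol.

Do O4-H4 and N5-H4 change together or one after the other? Along the path O4-H4 and N5-H4 change together. For the two bonds at H4, N5-H4 has made half of its change by 48% of the stretch of the path in which the bonds change, and O4-H4 has made half of its change by 48% of that stretch. How far along the stretch does C2-O9, the other new bond, make its change? C2-O9 has made half of its change by 63% of that stretch. Which bond is further along at the transition state, N5-H4 or C2-O9? N5-H4 is further along than C2-O9 at the transition state. How does O4-H4 stand against C2-O9 there? At the transition state, O4-H4 is further along than C2-O9. How far have the three forming and breaking bonds come at the transition state? The three forming and breaking bonds have made 45% of their change in bond order at the transition state, on average: by that measure (under 40% early, over 60% late) it is central; where it lies on the way, in per cent of the stretch, is another measure. The path runs in one stage.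

Now H4 and O9 again, on the other side of the transition state. At 75% of the stretch of the path in which the bonds change the electronic energy at B3LYP-D3(BJ)/def2-SVP in the gas phase is 8.3 kcal/mol above the complex of the two partners, with N5-H4 at 1.04 Å (bond order 0.76), C2-O9 at 1.76 Å (0.59), O4-H4 at 1.61 Å (0.13). At 75% of that stretch the path is not yet at its end: the energy there lies 15.0 kcal/mol above the minimum at the product end of the path. The step comes with a reaction energy in electronic energy between the minima at the two ends of the path at B3LYP-D3(BJ)/def2-SVP in the gas phase that comes to -6.7 kcal/mol.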